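In `CC(=O)/[CH:7]=[N+:5](/C)[O-:3]` an acetyl group sits on C7, and N5 carries a methyl group and O3. Its partner `C[C:9](C)=[CH:8][N+](=O)[O-]` has a nitro group on C8 and two methyl groups on C9. The cyclopropyl member, `C/[N+:5]([O-:3])=[CH:7]/C1CC1`, carries a cyclopropyl group on C7 and meets the same partner. The bonds C7-C9 and O3-C8 form, and a five-membered ring closes in the product `CC(=O)[C@H:7]1[N:5](C)[O:3][C@H:8]([N+](=O)[O-])[C:9]1(C)C`. C7-N5 and C9-C8 each drop to a single bond. The varied group stands on C7, an atom that gains a bond.

What should this change do to the barrier? The forecaster reasoned that the alkene is strongly electron poor and that the other molecule must act as the nucleophile. It reasoned that an acetyl group would pull density out of that molecule and would weaken the match. It expected the acetyl group to lose its conjugation as C7 pyramidalizes. A cyclopropyl group should act as a weak donor and should have no such conjugation to lose. The forecaster concluded that the cyclopropyl member would have the lower barrier, and it guessed a size for the gap.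

Here the level is ωB97M-V/def2-TZVP//B3LYP-D3(BJ)/def2-SVP in the gas phase, energies are told in electronic energy and a barrier is measured from the separated molecules, save where something else is named. The blind forecast that the cyclopropyl member would have the lower barrier does not hold: the barrier in electronic energy above the separated molecules at ωB97M-V/def2-TZVP//B3LYP-D3(BJ)/def2-SVP in the gas phase for the acetyl member, 16.2 kcal/mol, is lower than that for the cyclopropyl member, 17.5 kcal/mol. On the size of the gap, the blind forecast of 3.0 kcal/mol for the gap by which the cyclopropyl member would lie below the other, both barriers taken in electronic energy above the separated molecules at ωB97M-V/def2-TZVP//B3LYP-D3(BJ)/def2-SVP in the gas phase, came out 4.3 kcal/mol too large. In the calculation, the barrier in electronic energy above the separated molecules at ωB97M-V/def2-TZVP//B3LYP-D3(BJ)/def2-SVP in the gas phase of the cyclopropyl member lies 1.3 kcal/mol above that of the acetyl member.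

What do the two transition states look like? By bond order is meant the Wiberg bond order in the IAO basis, by charge the IAO charge, at B3LYP-D3(BJ)/def2-SVP. The varied group stands on C7. The bond to ask about is C7-C9, along with its partner O3-C8. For the cyclopropyl member, C7-C9 is further along than O3-C8 at the transition state of the cyclopropyl member.

How evenly do the two forming bonds change? Here the two members can be set side by side: the synchronicity at the transition state of the cyclopropyl member, 0.81, is smaller than that at the transition state of the acetyl member, 0.88.

What charge sits on the carbon that bears the varied group? At this atom, the charge on C7 at the transition state of the cyclopropyl member, -0.03 e, is more positive than that at the transition state of the acetyl member, -0.09 e.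

Several other quantities can go side by side as well. The two members are about the same in the mean share of their change in bond order that the two forming bonds have made, the charge on O3, the charge on C9 and the charge on C8, all at the transition state. As for the place on the path, the transition state is central in both members.

Where does the step end? Here the calculation finds that the reaction energy in electronic energy between the separate, relaxed molecules of the two sides at ωB97M-V/def2-TZVP//B3LYP-D3(BJ)/def2-SVP in the gas phase for the cyclopropyl member, -37.1 kcal/mol, is lower than that for the acetyl member, -35.3 kcal/mol.

How do the two barriers stand at the other level of the calculation? The barrier in electronic energy above the separated molecules at B3LYP-D3(BJ)/def2-SVP in the gas phase for the acetyl member, 11.2 kcal/mol, and that for the cyclopropyl member, 11.2 kcal/mol, are about the same.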